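`C[C:2](C)=[N:4]C#N.[CH4:7]`

Two methyl groups sit on C2, a cyano group sits on N4, and a double bond joins C2 to N4; the partner is methane, with four hydrogens on C7, one of them named H7: `C[C:2](C)=[N:4]C#N.[CH4:7]>>C[C:2](C)([NH:4]C#N)[CH3:7]`. A class means here the same pattern of bonds that form, break or change their order, between the same elements; its members are steps of two public data sets, computed anew.

The imine `C[C:2](C)=[N:4]C#N` has three neighbours at C2, namely the two methyl carbons and N4, and two at N4, namely C2 and the carbon of the cyano group. Neither C2 nor N4 carries a hydrogen as drawn. Methane, `C`, has single bonds alone. No formal charge is drawn on any atom of either molecule.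

The bonds that must change can be read from the two sides of the reaction. C7-H7 breaks. C2-C7 forms and N4-H7 forms, so the two atoms of the broken bond end up on the two ends of the double bond of the imine. C2-N4 drops to a single bond. All four changes belong to the same step, and every atom of both molecules ends in one product. The methyl groups on C2 and the triple bond of the cyano group appear unchanged on both sides. At the saddle point the reacting atoms C2, N4, H7 and C7 form a ring of four atoms. New in the product `C[C:2](C)([CH3:7])[NH:4]C#N` are the carbon-carbon bond that gives C2 a third methyl group beside N4, and the hydrogen on N4, which also keeps its cyano group.

Electronic energies in the gas phase, barriers from the separated molecules; both levels on geometries from B3LYP-D3(BJ)/def2-SVP. The barrier of this step: 75.3 kcal/mol at M06-2X/def2-TZVP; 76.4 kcal/mol at ωB97M-V/def2-TZVP; the move, +1.1 kcal/mol. Over 74 steps of the class, computed alike, that change has a median of -0.9 kcal/mol; its middle eight tenths run from -1.6 kcal/mol to +0.5 kcal/mol: this step lies over the upper end of that span. A next step of this class computed alike: its barrier at M06-2X/def2-TZVP plus the class's median, give or take 1.4 kcal/mol, is what to expect at ωB97M-V/def2-TZVP: it held in eight of ten or more of these steps. For this step the sum is 74.4 kcal/mol and the barrier at ωB97M-V/def2-TZVP 76.4 kcal/mol: 2.0 kcal/mol apart, outside the allowance; without the median added the miss is 1.1 kcal/mol; this step is one of the 74 steps counted.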